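The forecaster thought at once of an ethyl group that would shift from one end of a three-atom unit to the other. The reaction is `C=[C:5]([CH:4]=[O:8])[CH2:9]C>>C=[C:5]=[CH:4][O:8][CH2:9]C`, from the reactant `C=C(C=O)CC` to the product `C=C=COCC`, and both sides are one molecule.

Which bonds change? In the reactant C9 is bonded to C5. In the product it is bonded to O8. The bond C9-C5 breaks and the bond C9-O8 forms. Between these two, C5-C4 rises to a double bond and C4-O8 drops to a single bond. The four reacting atoms C9, C5, C4 and O8 make a ring of four at the transition state.

How high would the barrier be? The forecaster reasoned that the thermal shift of a saturated carbon should be electronically disfavoured in the geometry that is easiest to reach. It reasoned that the migrating carbon would find no help from a lone pair or a neighbouring pi system. A barrier beyond those of ordinary pericyclic steps was therefore expected.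

What would the transition state look like? The forecaster pictured C9 between C5 and O8 with both partial bonds long. It reasoned that the product should lie above the reactant in energy, since conjugation would be given up for a cumulated allene. The forecaster inferred that this would push the transition state toward the product side, so that it should be late. The forming bond was expected to be fairly advanced and somewhat the shorter of the two, and the breaking bond was expected to be well stretched.

What does the calculation give for the geometry? The saddle point shows 2.18 Å for C9-O8 and 2.51 Å for C9-C5 at the transition state.

How far has each bond changed there? A word on terms comes before the answer: by bond order is meant the Wiberg bond order in the IAO basis, by charge the IAO charge, at B3LYP-D3(BJ)/def2-SVP on the data set's geometries. The calculation gives a bond order of 0.36 for C9-O8 at the transition state and a bond order of 0.34 for C9-C5. The two bonds inside the three-atom unit show a bond order of 1.38 for C5-C4 and a bond order of 1.53 for C4-O8. On the shares of change: C9-O8 has made 38% of its change in bond order, and C9-C5 has made 66% of its change in bond order. C9-C5 is further along than C9-O8 at the transition state. On the pair as a whole: the two forming and breaking bonds have made 52% of their change in bond order on average at the transition state.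

How high is the barrier? On the convention: barriers are counted from the reactant as the data set optimised it on its own; unless something else is named they are given in electronic energy, in the gas phase, at B3LYP-D3/TZVP. The saddle point and the energies, at B3LYP-D3/TZVP, come from the RGD1 data set, which assigned the saddle point to this reaction with a trained classifier and reports no path followed from it at a DFT level; ours, on the data set's geometries, are the bond orders and charges, at B3LYP-D3(BJ)/def2-SVP. The calculation gives a barrier of 96.4 kcal/mol in electronic energy at B3LYP-D3/TZVP in the gas phase (above the reactant as the data set optimised it on its own). For the two sides it gives a reaction energy in electronic energy at B3LYP-D3/TZVP in the gas phase (between the molecules of the two sides, each as the data set optimised it on its own) that comes to 34.2 kcal/mol. For the way back it gives a reverse barrier of 62.2 kcal/mol in electronic energy at B3LYP-D3/TZVP in the gas phase (above the product as the data set optimised it on its own).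

What became of the forecast, item by item? On the barrier: the blind forecast of 62.0 kcal/mol for the barrier in electronic energy at B3LYP-D3/TZVP in the gas phase (above the reactant as the data set optimised it on its own) lies 34.4 kcal/mol under the calculated value. On the forming bond: the blind forecast of 2.05 Å for C9-O8 at the transition state is 0.13 Å shorter than the calculated value and counts as a hit. On the breaking bond: the forecast of 2.20 Å for C9-C5 is 0.31 Å shorter than the calculated value. On the position of the transition state: the blind forecast that the transition state would be late does not hold: the saddle point is central.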